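In `[CH:3]#[N+:1][NH-:7].COB(OC)[CH:2]=[CH2:5]>>COB(OC)[C@@H:2]1[NH:7][N:1]=[CH:3][CH2:5]1`, which bonds have to be made, and which have to be broken?

The step drawn here, read from left to right, is a 1,3-dipolar cycloaddition of a nitrile imine to an alkene.

Two bonds form: C3-C5 joins the carbon end of the three-atom partner to the methylene end of the alkene, and N7-C2 joins its nitrogen end to the alkene carbon that bears boron. No bond breaks as drawn. The left side holds two molecules. The first, `[CH:3]#[N+:1][NH-:7]`, has a formal positive charge on N1 and a formal negative charge on N7, with one hydrogen on C3 and one on N7. Its C3-N1 is drawn as a triple bond, and the product has it as a double bond. The second, `COB(OC)[CH:2]=[CH2:5]`, is the alkene, with a boron atom on C2 that bears two methoxy groups. Its C5-C2 drops to a single bond. That boron group is the one substituent at the reacting atoms; everything else on them is hydrogen. The right side holds a single molecule, `COB(OC)[C@@H:2]1[NH:7][N:1]=[CH:3][CH2:5]1`, a ring of five atoms: C2, N7, N1, C3 and C5. It carries neither of the formal charges of the left side. C2 is a stereocentre in this ring, drawn as one configuration, and the boron group stands on it.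

The level is B3LYP-D3(BJ)/def2-SVP in the gas phase, for geometries and harmonic frequencies too; throughout this class two molecules become one; both reaction energies are differences between the separate, relaxed molecules of the two sides, product side less reactant side; each species counts as an ideal gas at 1 atm, 298.15 K.

The correction of this step is +18.9 kcal/mol: its reaction energy is -61.3 kcal/mol in electronic energy and -42.4 kcal/mol in free energy.

+14.4 kcal/mol is the entropy term by itself: two freely moving molecules have become one, which trades translation and rotation for vibration; zero-point energy and thermal enthalpy make up the other +4.5 kcal/mol of the correction.

Class aside, over 22,021 computed steps in which two molecules become one, none larger than 28 non-hydrogen atoms, the median correction is +18.1 kcal/mol, four in five from +16.1 kcal/mol to +19.7 kcal/mol; so a step of no known class is estimated by its electronic reaction energy plus 18.1 kcal/mol, with 2.0 kcal/mol as the margin. That count is mostly of cycloadditions, though, and a whole class of any kind can lie outside its margin, often at about 15 kcal/mol.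

Within the class, over 324 counted steps, the correction has its median at +19.0 kcal/mol; +18.1 kcal/mol to +20.4 kcal/mol holds four of five; the step told here stands inside that range.

The reaction energy in free energy of a further step of this class is estimated by its electronic reaction energy plus 19.0 kcal/mol, the margin being 1.4 kcal/mol, as far as that range reaches from the median; such a margin covers the correction alone and says nothing of how accurate either reaction energy is.

On this step, by the count of molecules alone, -61.3 kcal/mol plus 18.1 kcal/mol gives -43.2 kcal/mol, 0.8 kcal/mol from the computed -42.4 kcal/mol: inside the count's margin of 2.0 kcal/mol.

By the class's rule the estimate is -61.3 kcal/mol plus 19.0 kcal/mol, or -42.3 kcal/mol: a gap of 0.1 kcal/mol to the computed -42.4 kcal/mol, inside that rule's margin of 1.4 kcal/mol; of the two the class's rule lands nearer.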